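`CC(C)(C)[C:8]1=[C:7](C)[CH2:9][CH:2]=[CH:1][CH2:10]1>>CC(C)(C)[c:8]1[c:7](C)[cH:9][cH:2][cH:1][cH:10]1.[H][H]`

`CC(C)C[C:8]1=[C:7](C)[CH2:9][CH:2]=[CH:1][CH2:10]1>>CC(C)C[c:8]1[c:7](C)[cH:9][cH:2][cH:1][cH:10]1.[H][H]`

As drawn, from left to right, either reaction is a loss of dihydrogen from a cyclohexa-1,4-diene to an arene.

What stays the same in the tert-butyl member and the isobutyl member is the ring: six carbons, two double bonds, a methyl group and one alkyl group beside it. Going round the ring, C8 is double-bonded to C7, C7 is joined to C9, C9 to C2, C2 is double-bonded to C1, C1 is joined to C10, and C10 is joined back to C8. The methyl group sits on C7. C9 and C10 are the two ring methylene carbons, and they stand opposite each other. The chemistry is the same in both members: the C10-H10 bond breaks, the C9-H9 bond breaks, and the new H10-H9 bond forms. C10-C8, C10-C1, C7-C9 and C9-C2, drawn single in the diene, gain double-bond character in the arene.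

The one change is the group on C8. In the tert-butyl member, the carbon bonded to C8 carries three methyl groups. In the isobutyl member, that carbon is a methylene, bonded in turn to a carbon with two methyl groups. C8 has no bond that forms or breaks, and it is the direct neighbour of C10. The products are dihydrogen and a benzene ring with the methyl group on C7 and the tert-butyl or isobutyl group on C8.

The kind of energy and the medium stay the same throughout: electronic energy, in the gas phase; both levels use one set of geometries, optimised at B3LYP-D3(BJ)/def2-SVP; both members' barriers are counted from the reactant at its lowest located minimum; at 1.0 kcal/mol or less a gap counts as too close to call.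

At B3LYP-D3(BJ)/def2-SVP the calculation gives 43.3 kcal/mol for the tert-butyl member and 45.3 kcal/mol for the isobutyl member: the tert-butyl member has the lower barrier, by 2.0 kcal/mol.

For the tert-butyl member the barrier at B3LYP-D3(BJ)/def2-TZVP is 43.5 kcal/mol, for the isobutyl member it is 45.7 kcal/mol: the tert-butyl member has the lower barrier, by 2.2 kcal/mol.

The change from B3LYP-D3(BJ)/def2-SVP to B3LYP-D3(BJ)/def2-TZVP moves the tert-butyl member's barrier by +0.2 kcal/mol and the isobutyl member's by +0.4 kcal/mol; the gap between the two, counted as the isobutyl member's barrier less the tert-butyl member's, changes from +2.0 kcal/mol to +2.2 kcal/mol, by 0.2 kcal/mol.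

Among 107 counted pairs that 71 reactions of the class form, the same change of level moves a barrier by 0.4 kcal/mol in the median and a pair's gap by 0.1 kcal/mol, sizes without sign; eight of ten gaps move by 0.4 kcal/mol or less; of the 45 pairs whose gap is called at B3LYP-D3(BJ)/def2-SVP, the order at B3LYP-D3(BJ)/def2-TZVP is the same in 41, the reverse in none and too close to call in 4; this pair is among those counted.

For a further pair of this class, the gap at B3LYP-D3(BJ)/def2-TZVP is estimated as the gap at B3LYP-D3(BJ)/def2-SVP, plus or minus 0.4 kcal/mol in eight cases of ten; a barrier by itself moves by 0.4 kcal/mol in the median, at least twice as far as a gap (0.1 kcal/mol); the 0.4 kcal/mol comes from the spread of the gaps' moves and says nothing of the error of either level.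

For this pair the gap's move is 0.2 kcal/mol: within the 0.4 kcal/mol that covers eight cases of ten; the tert-butyl member has the lower barrier at B3LYP-D3(BJ)/def2-SVP and at B3LYP-D3(BJ)/def2-TZVP alike: the order holds.

How often such an estimate holds was counted on some computed cases of the class; for further cases it may hold less often.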